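In `COC(OC)[CH2:7][C:3][N:6](C)C>>COC(OC)/[CH:7]=[CH:3]\[N:6](C)C`, H7-C3 forms. H7-C7 breaks. As drawn, from left to right, this step is a 1,2-shift of hydrogen in a singlet carbene. The reactant, `COC([CH2:7][C:3][N:6](C)C)OC`, is a neutral open chain with no ring. Its carbene carbon, C3, bears two groups and no hydrogen: the nitrogen N6 and the carbon C7. N6 carries two methyl groups and has no hydrogen of its own. C7 is a methylene carbon, with H7 and a second hydrogen; its remaining bond runs to a carbon that bears one hydrogen and two methoxy groups. That carbon is directly bonded to C7 and takes part in none of the bonds that change. The two methoxy oxygens and N6 are the only atoms in the chain besides carbon and hydrogen. C7 and C3 are directly bonded in the reactant, so H7 changes partners between two neighbouring carbons. The second hydrogen on C7 stays in place. C7-C3 rises to a double bond, and it is the one bond between heavy atoms whose drawn order changes. The product, `COC(/[CH:7]=[CH:3]\[N:6](C)C)OC`, is new in that double bond and in the hydrogen on C3: C3 now bears the former H7 and N6, C7 bears one hydrogen and the carbon with the two methoxy groups, and as drawn N6 and that carbon stand cis across C7-C3. Electronic energies in the gas phase, barriers from the reactant at its lowest located minimum; both levels on geometries from B3LYP-D3(BJ)/def2-SVP. Between B3LYP-D3(BJ)/def2-SVP and ωB97M-V/def2-TZVP this step's barrier moves by +3.4 kcal/mol: from 31.9 kcal/mol to 35.3 kcal/mol. The 117 steps of its class computed alike show +0.8 kcal/mol in the median for that change, eight of ten between -0.7 kcal/mol and +2.2 kcal/mol: this step lies over the upper end of that span. The barrier at B3LYP-D3(BJ)/def2-SVP with the class's median added came within 1.5 kcal/mol of the barrier at ωB97M-V/def2-TZVP in eight of ten or more of these steps: allow for as much on a next step of the class. On this step itself 31.9 kcal/mol with the median added gives 32.7 kcal/mol, 2.6 kcal/mol from the 35.3 kcal/mol at ωB97M-V/def2-TZVP: outside that allowance; taken as it is, the barrier at B3LYP-D3(BJ)/def2-SVP misses that at ωB97M-V/def2-TZVP by 3.4 kcal/mol; this step is one of the 117 steps counted.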